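The bonds to be made and changed are named by atom labels in the reaction `C/[C:9](N)=[CH:1]\[C:4](O)=[CH:8]/N>>C[C:9]1(N)[CH:1]=[C:4](O)[CH:8]1N`. A class here gathers steps in which the same bonds change; in this step a carbon-carbon bond forms, a carbon-carbon single bond becomes a double bond and two carbon-carbon double bonds become single bonds; its fellow members are steps that start from one molecule, from a public data set, recomputed here. Membership goes by the changing bonds and by which of them share an atom, not by what else the molecule bears; the largest member has 10 non-hydrogen atoms. The reactant `C/[C:9](N)=[CH:1]\[C:4](O)=[CH:8]/N` is an open-chain diene with four carbons in a row: C9, C1, C4 and C8. C9 bears a methyl group and an amino group and is doubly bonded to C1, which carries one hydrogen. C1 is singly bonded to C4, which bears a hydroxyl group and is doubly bonded to C8. C8 carries an amino group and one hydrogen. The ends of the four-carbon chain are C9 and C8, and C9-C8 forms between them. C4-C8 drops to a single bond, C9-C1 drops to a single bond, and C4-C1 rises to a double bond. At the saddle point the reacting atoms form a ring of four atoms. The product `C[C:9]1(N)[CH:1]=[C:4](O)[CH:8]1N` is a cyclobutene, and its four-membered ring is what is new: C9 is now a saturated ring carbon with its methyl and amino groups, C8 is a saturated ring carbon with its amino group and hydrogen, and the ring double bond joins C1 to the hydroxyl-bearing C4. Geometries from B3LYP-D3(BJ)/def2-SVP; on them electronic energies in the gas phase, barriers from the minimum at the reactant end of the path. At B3LYP/def2-SVP this step's barrier is 40.4 kcal/mol, at B3LYP-D3(BJ)/def2-SVP 39.6 kcal/mol: a move by -0.8 kcal/mol. In its class, 388 steps computed alike, the same change comes to -0.5 kcal/mol in the median and to between -1.2 kcal/mol and +0.1 kcal/mol in eight of ten: this step lies inside that span. The class's median move is small, -0.5 kcal/mol, so it is the allowance that counts; for a next step of this class computed alike, add the class's median to its barrier at B3LYP/def2-SVP and allow 0.7 kcal/mol either way for the barrier at B3LYP-D3(BJ)/def2-SVP: of the steps counted, eight of ten or more bear that out. Left as it stands, this step's 40.4 kcal/mol at B3LYP/def2-SVP lies 0.8 kcal/mol from its barrier at B3LYP-D3(BJ)/def2-SVP; adding the median gives 39.9 kcal/mol and leaves 0.3 kcal/mol: within the allowance. This step belongs to the 388 steps counted.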